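The question is how far along its path the saddle point of this step lies, and where it stands among the steps of its class.

Read from the structures as drawn, the alkene `C/[CH:9]=[CH:6]\C(F)(F)F` carries a methyl group on C9 and a trifluoromethyl group on C6, and these two groups stand cis across the double bond C6-C9. Each of the two alkene carbons also bears one hydrogen. The partner `[CH2:1]=[S+:2][O-:7]` is a sulfine: its carbon C1 is a methylene end with two hydrogens, S2 is joined to C1, and S2 carries O7. The drawn formal charges are plus on S2 and minus on O7. With the labels in place, the reaction is `[CH2:1]=[S+:2][O-:7].C/[CH:9]=[CH:6]\C(F)(F)F>>C[C@H:9]1[O:7][S:2][CH2:1][C@H:6]1C(F)(F)F`. The step drawn here, read from left to right, is a 1,3-dipolar cycloaddition of a sulfine (a thiocarbonyl oxide) to an alkene.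

Two new bonds form, both between the partners. C1-C6 forms between the methylene end of the sulfine and the alkene carbon that bears the trifluoromethyl group. O7-C9 forms between the sulfine oxygen and the alkene carbon that bears the methyl group. C1-S2, drawn double in the sulfine, drops to a single bond. C6-C9 drops to a single bond as well. S2-O7 is drawn single on both sides of the arrow, and the two formal charges are absent from the product.

The product `C[C@H:9]1[O:7][S:2][CH2:1][C@H:6]1C(F)(F)F` is a neutral saturated ring of five atoms. Going round it, O7 is bonded to S2, S2 to C1, C1 to C6, C6 to C9, and C9 to O7. The methyl group stays on C9, next to O7 in the ring, and the trifluoromethyl group stays on C6, next to C1. These two substituted carbons are neighbours in the ring, and each is drawn with a defined configuration. S2 has no substituent beyond its two ring neighbours, and C1 keeps its two hydrogens.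

At the saddle point the reacting atoms C1, S2, O7, C9 and C6 form a ring of five atoms, and the transition state is endo.

A bond's progress is the share made of its change in Wiberg bond order from end to end of the path; the energies, electronic, in the gas phase, at B3LYP-D3(BJ)/def2-SVP, count from the complex of the two partners. 14.0 kcal/mol up to the saddle point, -40.9 kcal/mol from end to end of the path. The saddle point has C1-C6 at 2.24 Å (bond order 0.36) and O7-C9 at 2.20 Å (bond order 0.30). There the two forming bonds have come 34% of their way on the mean; in its class, 299 steps computed alike, the median is 37% and eight of ten lie between 33% and 39%: this step lies at the lower edge of that span, within a point of its end. Up to a reaction energy of -30.6 kcal/mol, their median, these steps make up the more downhill half, with saddle points at a median of 36%; the other half at 38%: in this class the bonds have come less far at the saddle points of the more downhill steps; this step is of the more downhill half. Its class beside two others computed alike, in the order of their median reaction energies; each gives that median and the median of how far the bonds have come at the saddle points: a 1,3-dipolar cycloaddition of an azomethine ylide to an alkyne, 123 steps: -67.2 kcal/mol, 21%; this step's class, 299 steps: -30.6 kcal/mol, 37%; a loss of dihydrogen from a cyclohexa-1,4-diene to an arene, 45 steps: -3.4 kcal/mol, 47%. Within 4 points of the median of this step's class: there lie eight of ten or more of its steps, and so much a next step of the class has to allow for; less far the more downhill that next step is. Oxidised sulfur needs a larger basis than def2-SVP. On the same geometries the more reliable ωB97M-V/def2-TZVP gives this step a barrier of 22.1 kcal/mol and a reaction energy of -34.2 kcal/mol. At ωB97M-V/def2-TZVP the median reaction energy for this step's class would be about -27 kcal/mol in place of -30.6 kcal/mol.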